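What could the forecaster see, and what not? It could see two reactants, `[CH-]=[NH2+]` and `CCNCO`, and the single product `NCCCNCO`. With labels the step is `[CH-:1]=[NH2+:7].OCNC[CH3:6]>>OCNC[CH2:6][CH2:1][NH2:7]`. It was also told which bonds change. C1-H6 forms, C1-C6 forms and C6-H6 breaks. The three reacting atoms C1, C6 and H6 make a ring of three atoms at the transition state. What it could not see was any energy, any distance or any bond order.

What has to be known to guess a barrier from drawings alone? The forecaster reasoned that the nitrogen lone pair fills the empty orbital on the carbene carbon. It expected this filling to weaken the pull that draws the hydrogen over. The forecaster argued that the same donation deepens the well of the reactant. The forecaster judged the methyl carbon to be an ordinary alkyl carbon, since the amine nitrogen was thought to be too remote to help much. From all this the barrier should be raised against that of a carbene lacking such a donor. The forecaster thought that the gain of two strong bonds in a saturated amine would keep the barrier from becoming enormous.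

What has to be known to guess the geometry? The forecaster assumed a large release of energy, and it reasoned that this would push the transition state toward the reactant side. The carbon-carbon contact should then be long, and the carbon-hydrogen bond to be broken should be only moderately stretched. The forecaster concluded that the transition state would be early.

The saddle point and the energies are the RGD1 data set's: electronic energies at B3LYP-D3/TZVP in the gas phase, each side as the set optimised it, each molecule on its own. The set assigned the saddle point to this reaction with a trained classifier and reports no path followed from it at a DFT level. Bond orders (Wiberg, IAO basis) and IAO charges are ours, at B3LYP-D3(BJ)/def2-SVP on the set's geometries.

The geometry is the thing to ask about before any energy. How close have the two carbons come at the saddle point? The optimised structure has a C1-C6 distance of 2.35 Å at the transition state. On that separation, the forecast of 2.35 Å for C1-C6 is exactly the calculated value and counts as a hit.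

How long is the bond that has to break? The same structure shows a C6-H6 distance of 1.49 Å. The forecast of 1.30 Å for C6-H6 is 0.19 Å shorter than the calculated value.

A distance alone does not say what a bond is worth, and the bond orders answer that question. The analysis finds C6-H6 with a bond order of 0.27 and C1-H6 with a bond order of 0.67. For the two new bonds at C1, the bond order of C1-C6 at the transition state, 0.54, is smaller than that of C1-H6, 0.67. The carbon-nitrogen bond of the carbene partner also takes part, and here one finds C1-N7 with a bond order of 1.33 at the transition state.

How far has each bond come, counted as a share of its own change between reactant and product? For the hydrogen's two bonds: C6-H6 has made 72% of its change in bond order, and C1-H6 has made 71% of its change in bond order. For the carbon-carbon bond, C1-C6 has made 54% of its change in bond order. On average the three forming and breaking bonds stand at 66% of their change in bond order. As to where the saddle point stands between the two sides, the blind forecast that the transition state would be early does not hold: the saddle point is late.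

Now the energies. What does the step release? The calculation gives a reaction energy that comes to -57.2 kcal/mol. What would the way back cost? It comes out as a reverse barrier of 80.2 kcal/mol above the product. And how high is the climb in the forward direction? The computed answer is a barrier above the separate reactants that comes to 23.0 kcal/mol. Against this number, the blind forecast of 29.0 kcal/mol for the barrier lies 6.0 kcal/mol over the calculated value.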